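Notes to self, the bonds to make and break on this one: `O=[C:9]=[C:7](F)F.COC(=O)[C:6]#[C:4]C(C)(C)C>>COC(=O)[C:6]1=[C:4](C(C)(C)C)[C:7](F)(F)[C:9]1=O`.

As drawn, from left to right, this step is a [2+2] cycloaddition of a ketene with an alkyne to a cyclobutenone.

C7-C4 forms and C9-C6 forms: these are the two new bonds on the product side, each joining a carbon of one molecule to a carbon of the other. No pair of atoms bonded on the left comes apart on the right, so nothing breaks outright. What goes is multiple bonding. C7-C9, the carbon-carbon double bond of the ketene, drops to a single bond. C6-C4, the triple bond of the alkyne, is a double bond on the right.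

Now the molecules. On the left, the ketene is `O=[C:9]=[C:7](F)F`: C9 carries a doubly bound oxygen, and C7 carries two fluorines. The alkyne is `COC(=O)[C:6]#[C:4]C(C)(C)C`: C6 carries a methyl ester group, attached through the ester's carbonyl carbon, and C4 carries a tert-butyl group.

On the right stands one molecule, the cyclobutenone `COC(=O)[C:6]1=[C:4](C(C)(C)C)[C:7](F)(F)[C:9]1=O`, with a ring of four carbons. The tert-butyl group and the two fluorines end up on neighbouring ring atoms, C4 and C7. The ester group and the ring ketone oxygen end up on the other neighbouring pair, C6 and C9. C7 started with a double bond to C9 and now has four single bonds: two to fluorine, one to C4 and one to C9.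

Both levels are run on one set of geometries, from B3LYP-D3(BJ)/def2-SVP; electronic energies in the gas phase are used throughout; a reaction energy is the difference between the separate, relaxed molecules of the two sides.

From B3LYP/def2-SVP to B3LYP-D3(BJ)/def2-SVP this step's reaction energy goes from -69.2 kcal/mol to -76.9 kcal/mol; that is a shift of -7.7 kcal/mol.

For this class (108 counted steps), the shift has a median of -6.2 kcal/mol, eight of ten from -8.9 kcal/mol to -4.2 kcal/mol; among those counted, this step lies inside that span.

On a further step of the class, the estimate of the reaction energy at B3LYP-D3(BJ)/def2-SVP is the value at B3LYP/def2-SVP less 6.2 kcal/mol, allowing 2.7 kcal/mol, that span's farthest reach from its median; the margin is on the shift between the two levels alone, not on how accurate either level is.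

This step by the rule: -69.2 kcal/mol less 6.2 kcal/mol comes to -75.4 kcal/mol, where B3LYP-D3(BJ)/def2-SVP gives -76.9 kcal/mol; the two values lie 1.5 kcal/mol apart, inside the margin; if the 6.2 kcal/mol is left out, the gap comes to 7.7 kcal/mol.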